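Bonds to make and break in `C[BH-:3](C)[N+:4](C1OCCO1)=[CH2:7]>>C[B:3](C)[N:4](C1OCCO1)[CH3:7]`: H3-C7 forms and B3-H3 breaks. As drawn, from left to right, this step is a hydride shift from boron to carbon in the Lewis adduct of a borane and an imine. The step starts from the Lewis adduct of the borane and the imine, and the B-N bond stays; the saddle point and the path are computed here for that adduct alone, in the gas phase. Start with the reactant, `[CH2:7]=[N+:4]([BH-:3](C)C)C1OCCO1`. B3 is a four-coordinate boron with a formal minus charge, and it carries two methyl groups, the hydrogen H3 and N4. N4 has a formal plus charge and three neighbours: B3, the methylene carbon C7 through a double bond, and a carbon of a five-membered ring. That ring is made of three carbons and two oxygens. The ring carbon bonded to N4 stands between the two oxygens and bears one hydrogen. C7 bears two hydrogens. In the product, `C[B:3](C)[N:4]([CH3:7])C1OCCO1`, C7 carries three hydrogens as a methyl group on N4, and C7-N4 drops to a single bond. B3 is neutral as drawn, with three neighbours: its two methyl groups and N4. N4 is neutral as drawn too, with single bonds to B3, C7 and the ring carbon. The structures are the gas-phase ones throughout, and a solvent model is laid on them in single-point calculations; the zero of every barrier is the reactant at its lowest located minimum; all barriers rest on electronic energies from B3LYP-D3(BJ)/def2-SVP. The barrier of this step is 24.8 kcal/mol in the gas phase, 26.4 kcal/mol in a conductor-like polarizable continuum model of toluene: the change of medium shifts the barrier by +1.6 kcal/mol. Taking the 108 counted steps of the class together, the median of the shifts is +1.4 kcal/mol, and +1.0 kcal/mol to +1.8 kcal/mol is the span of eight in ten; this step is one of the counted; it lies within that span. With a further step of the class in view, the barrier in the conductor-like model of toluene is estimated as the one in the gas phase plus 1.4 kcal/mol; the margin on that is 0.4 kcal/mol, the farthest that the span runs from its median; no error of a continuum model is in that margin, only the spread of the shift. This step's barrier by the rule is 24.8 kcal/mol plus 1.4 kcal/mol, which is 26.2 kcal/mol; computed in the conductor-like model of toluene, the barrier is 26.4 kcal/mol; the two lie 0.2 kcal/mol apart, inside the margin; had nothing been added, 1.6 kcal/mol would lie between the two.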